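`C/[CH:4]=[CH:2]/[C:9](N)(O)[NH2:8]`

The bonds to be made are C9-C4 and N8-C2, and the bond to be broken is C9-N8, all in `C/[CH:4]=[CH:2]/[C:9](N)(O)[NH2:8]>>C[C@H:4]1[C@H:2]([NH2:8])[C@:9]1(N)O`. What changes in this step is this: a carbon-carbon bond forms, a carbon-nitrogen bond forms, a carbon-nitrogen bond breaks and a carbon-carbon double bond becomes a single bond; the class of this step holds steps that start from one molecule, taken from two public data sets and computed anew, that share one pattern of such changes with it. Membership goes by the changing bonds and by which of them share an atom, not by what else the molecule bears; the largest member has 10 non-hydrogen atoms. The reactant is one open-chain molecule with four carbons in a row. C4 carries the methyl group and one hydrogen, C2 carries one hydrogen, and the two are joined by a double bond drawn trans. C9 carries a hydroxyl group and two amino groups, one of them the group of N8. N8 has two hydrogens, and C9 is its one heavy-atom neighbour. In the step, C9-N8 breaks, N8 bonds to C2 through the new N8-C2 bond, and C2-C4 drops to a single bond. New in the product is a three-membered carbon ring, closed by C9-C4: C4 bears the methyl group, C2 bears the amino group of N8, and C9 bears the hydroxyl group and the other amino group. The product is drawn with a defined configuration at C4, C2 and C9. At the saddle point the reacting atoms C9, N8, C2 and C4 form a ring of four atoms. Geometries from B3LYP-D3(BJ)/def2-SVP; on them electronic energies in the gas phase, barriers from the minimum at the reactant end of the path. The barrier of this step: 76.9 kcal/mol at B3LYP/def2-SVP; 77.2 kcal/mol at B3LYP-D3(BJ)/def2-SVP; the move, +0.3 kcal/mol. For that change the class's median is -0.7 kcal/mol over 182 steps computed alike; eight of ten lie between -1.8 kcal/mol and +0.2 kcal/mol; this step lies over the upper end of that span. The class's median move, -0.7 kcal/mol, is smaller than the allowance, so it is the allowance that counts; take the barrier at B3LYP/def2-SVP of a next step computed alike and add the median of its class; the barrier at B3LYP-D3(BJ)/def2-SVP should lie within 1.1 kcal/mol of that: in the class itself that held for eight of ten or more of the steps. With nothing added this step's barriers at B3LYP/def2-SVP and at B3LYP-D3(BJ)/def2-SVP lie 0.3 kcal/mol apart; the class's median added gives a sum of 76.2 kcal/mol, 1.0 kcal/mol away: within the allowance; here the barrier at B3LYP/def2-SVP taken as it is lies nearer than the sum; the allowance is the greater distance from the median to an end of the span, so a step past the end nearer the median may still lie within it. This step is itself among the 182 steps counted.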